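The forecaster could see the structures, the bonds that change, the level and the medium. It could see no number of the calculation: no energy, no distance and no bond order. The reaction in front of it was this one: `CC(C)(C)[N+:1](=[CH2:5])[O-:6].N#CC[CH:8]=[CH2:3]>>CC(C)(C)[N:1]1[CH2:5][C@H:8](CC#N)[CH2:3][O:6]1`.

The step drawn here, read from left to right, is a 1,3-dipolar cycloaddition of a nitrone to an alkene.

Partner A is `[CH2:5]=[N+:1]([O-:6])C(C)(C)C`, which bears N1, C5 and O6, and partner B is `[CH2:3]=[CH:8]CC#N`, which bears C3 and C8.

What does the drawing itself say? Partner A has a carbon-nitrogen double bond, C5-N1, with a positive formal charge on N1 and a negative one on O6, and N1 also carries a tert-butyl group. Partner B is a terminal alkene, C8-C3, with a cyanomethyl group on C8. Two bonds form, C5-C8 and O6-C3. C5-N1 drops to a single bond, and C8-C3 drops to a single bond. The product is a ring of five atoms, N1, C5, C8, C3 and O6, with the cyanomethyl group on C8. The path at issue is the exo one.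

What barrier would somebody expect from these structures alone? The forecaster reasoned that the methylene would insulate the cyano group from the alkene. It reasoned that partner B would behave as an essentially plain terminal alkene. It reasoned from there to a single figure for the barrier above the complex.

How would the two new bonds compare at the transition state? The forecaster reasoned that C5-C8 should be the shorter forming bond because C5 would be the electrophilic site. It expected O6-C3 to be the longer one because C3 would develop less electron deficiency.

What would the transition state look like as a whole? The forecaster expected both forming bonds to stay long against their final lengths. It concluded that the transition state would be early.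

Now to the calculation, and first to the geometry. The optimised saddle point has a single imaginary frequency of 404i cm-1. The path has a single stage. For the carbon-carbon bond, the optimised structure has a C5-C8 distance of 2.14 Å at the transition state. The forecast of 2.20 Å for C5-C8 is 0.06 Å longer than the calculated value and counts as a hit. On the oxygen side, the same structure has an O6-C3 distance of 2.07 Å. The forecast of 2.35 Å for O6-C3 is 0.28 Å longer than the calculated value. The forecast that C5-C8 would be the shorter forming bond does not hold: O6-C3 is the shorter one. The finished ring has a C5-C8 distance of 1.55 Å at the product end of the path and an O6-C3 distance of 1.43 Å.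

What moves in the imaginary mode? Of the stretching of the two forming bonds in the imaginary mode, C5-C8 makes up 61%, and of the stretching of the two forming bonds in the imaginary mode, O6-C3 makes up 39%.

How far have the bonds come at the saddle point? The charges are IAO charges and the bond orders are of Wiberg's kind, in the IAO basis, at B3LYP-D3(BJ)/def2-SVP. The two new bonds show a C5-C8 bond order of 0.42 at the transition state and an O6-C3 bond order of 0.39. The bonds of the partners stand at a C5-N1 bond order of 1.36, a C8-C3 bond order of 1.49 and an N1-O6 bond order of 1.21. The calculation assigns a synchronicity of 0.97 at the transition state. On average the two forming bonds stand at 42% of their change in bond order at the transition state. On the look of the saddle point, the blind forecast that the transition state would be early does not hold: the transition state is central.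

Which frontier orbitals face each other? Partner A brings the HOMO of partner A at -6.0 eV at B3LYP-D3(BJ)/def2-SVP and the LUMO of partner A at -0.6 eV at B3LYP-D3(BJ)/def2-SVP. Partner B brings the HOMO of partner B at -7.9 eV at B3LYP-D3(BJ)/def2-SVP and the LUMO of partner B at -0.5 eV at B3LYP-D3(BJ)/def2-SVP. The gap from the HOMO of partner A to the LUMO of partner B at B3LYP-D3(BJ)/def2-SVP, 5.5 eV, is smaller than the gap from the HOMO of partner B to the LUMO of partner A at B3LYP-D3(BJ)/def2-SVP, 7.3 eV.

Does charge pass between the partners on the way up? Partner A has given up 0.03 e of charge at the transition state, and partner B has taken up 0.03 e of charge at the transition state.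

The remaining questions concern energy. Unless something else is named, an energy here is an electronic energy at ωB97X-D/def2-TZVP on geometries from B3LYP-D3(BJ)/def2-SVP in the gas phase and a barrier is counted from the complex of the two partners.

What does it cost to bring each partner into shape? The electronic distortion energy of partner A at B3LYP-D3(BJ)/def2-SVP in the gas phase, 14.1 kcal/mol, is larger than that of partner B, 11.7 kcal/mol. Set against that stands an electronic interaction energy of -17.9 kcal/mol between the two distorted partners at the transition state at B3LYP-D3(BJ)/def2-SVP in the gas phase.

What does the whole step yield? The calculation arrives at a -21.3 kcal/mol reaction energy in electronic energy between the minima at the two ends of the path at ωB97X-D/def2-TZVP//B3LYP-D3(BJ)/def2-SVP in the gas phase.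

How high is the barrier from the complex? On the geometries optimised at B3LYP-D3(BJ)/def2-SVP, the saddle point's and those of the minima on both sides, the barrier in electronic energy above the complex of the two partners in the gas phase comes to 18.5 kcal/mol at B3LYP-D3(BJ)/def2-SVP, 20.4 kcal/mol at B3LYP-D3(BJ)/def2-TZVP, 17.7 kcal/mol at PBE0-D3(BJ)/def2-TZVP, 21.7 kcal/mol at ωB97X-D/6-311+G(d,p) and 22.3 kcal/mol at ωB97X-D/def2-TZVP. The blind forecast of 15.0 kcal/mol for the barrier in electronic energy above the complex of the two partners at ωB97X-D/def2-TZVP//B3LYP-D3(BJ)/def2-SVP in the gas phase lies 7.3 kcal/mol under the calculated value.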